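Look at the reaction as drawn, class: `C1CC1[N+:2](=[CH2:9])[O-:6].FC(F)(F)[N:3]=[CH2:8]>>FC(F)(F)[N:3]1[CH2:9][N:2](C2CC2)[O:6][CH2:8]1`. A cyclopropyl group sits on N2, the atom with the formal positive charge, and N2 also carries O6, with its formal negative charge, and the methylene end C9. In the other molecule a trifluoromethyl group sits on N3, and N3 is double-bonded to the methylene end C8. The step drawn here, read from left to right, is a 1,3-dipolar cycloaddition of a nitrone to an imine. Partner A is `[CH2:9]=[N+:2]([O-:6])C1CC1`, which bears N2, O6 and C9, and partner B is `[CH2:8]=[N:3]C(F)(F)F`, which bears N3 and C8.

Which bonds must form? C9-N3 and O6-C8 are the new bonds, and they close the five-membered ring of `FC(F)(F)[N:3]1[CH2:8][O:6][N:2](C2CC2)[CH2:9]1`. Meanwhile C9-N2 and N3-C8 each drop to a single bond. So how far has each change come at the transition state, and how high is the barrier?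

Start with the geometry. The saddle point has 2.03 Å for C9-N3 and 1.85 Å for O6-C8 at the transition state. Compare the finished ring, with C9-N3 measuring 1.47 Å at the product end of the path and O6-C8 measuring 1.44 Å. By bond order is meant the Wiberg bond order in the IAO basis, by charge the IAO charge, at B3LYP-D3(BJ)/def2-SVP. How far have the new bonds come? C9-N3 has made 40% of its change in bond order at the transition state, and O6-C8 has made 51% of its change in bond order. And the bonds that lose order? In the calculation you find a bond order of 1.41 for C9-N2, a bond order of 1.39 for N3-C8 and a bond order of 1.12 for N2-O6. Where on the path does this point lie? This is a central transition state, and the path has a single stage.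

Which partner gives electrons? Partner A has given up 0.14 e of charge at the transition state, and partner B has taken up 0.14 e of charge at the transition state.

Now to the energies. What follows is electronic energy at ωB97M-V/def2-TZVP on geometries from B3LYP-D3(BJ)/def2-SVP in the gas phase wherever nothing else is named, with each barrier counted from the separated molecules. Take the frontier orbitals: the gap from the HOMO of partner A to the LUMO of partner B at B3LYP-D3(BJ)/def2-SVP, 4.5 eV, is smaller than the gap from the HOMO of partner B to the LUMO of partner A at B3LYP-D3(BJ)/def2-SVP, 7.6 eV. What does it cost to bend each partner into shape? The electronic distortion energy of partner A at B3LYP-D3(BJ)/def2-SVP in the gas phase, 16.9 kcal/mol, is larger than that of partner B, 12.0 kcal/mol. Against that cost stands an electronic interaction energy of -28.5 kcal/mol between the two distorted partners at the transition state at B3LYP-D3(BJ)/def2-SVP in the gas phase. How high is the barrier, then? You get a barrier in electronic energy above the separated molecules at ωB97M-V/def2-TZVP//B3LYP-D3(BJ)/def2-SVP in the gas phase that comes to 3.7 kcal/mol. And where does the step end? The path closes with a -31.4 kcal/mol reaction energy in electronic energy between the separate, relaxed molecules of the two sides at ωB97M-V/def2-TZVP//B3LYP-D3(BJ)/def2-SVP in the gas phase.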